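Question: how does the ring-closing step `C[N-:8][N+:7]#[C:4]C(F)(F)F.CC[C:2](C)=[CH2:5]>>CC[C@:2]1(C)[N:8](C)[N:7]=[C:4](C(F)(F)F)[CH2:5]1` run, where does its transition state lie, and how high is its barrier?

Start with the drawn structures. Partner A is `C[N-:8][N+:7]#[C:4]C(F)(F)F`, which bears C4, N7 and N8, and partner B is `[CH2:5]=[C:2](C)CC`, which bears C2 and C5. In partner A, C4 carries the trifluoromethyl group and N8 carries a methyl group and the formal negative charge, with N7 between them bearing the formal positive charge. In partner B, C5 is a plain methylene end, whereas C2 holds a methyl and an ethyl group. Two new bonds are needed: C4-C5 forms and N8-C2 forms. The product `CC[C@@]1(C)CC(C(F)(F)F)=NN1C` holds a ring of five atoms.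

What would one expect from these structures alone? The forecaster reasoned that the carbon end of partner A, next to the trifluoromethyl group, would be the more reactive and electrophilic terminus. It reasoned that this end would attack the open and more nucleophilic methylene carbon. The nitrogen end should meet the fully substituted carbon with greater difficulty, so the forecaster expected the carbon-nitrogen bond to be the longer and less developed of the two at the saddle point. For the barrier, the forecaster thought that the trifluoromethyl group would speed the reaction with this alkene, while the substituted carbon was expected to add some cost.

Now the geometry. The optimised saddle point, where the reacting atoms form a ring of five atoms, shows C4-C5 at 2.27 Å and N8-C2 at 2.65 Å at the transition state. For the carbon-carbon contact, the forecast of 2.15 Å for C4-C5 is 0.12 Å shorter than the calculated value and counts as a hit. The forecast of 2.45 Å for N8-C2 is 0.20 Å shorter than the calculated value.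

How far has each bond come? A word on definitions: the bond orders are of Wiberg's kind, in the IAO basis and the charges are IAO charges, at B3LYP-D3(BJ)/def2-SVP. By that measure C4-C5 has made 25% of its change in bond order at the transition state, and N8-C2 has made 14% of its change in bond order. On the matter of relative advance, the blind forecast that C4-C5 would be further along than N8-C2 at the transition state has the numbers leaning in its favour: they put C4-C5 ahead, though not by enough on every measure for a firm call. Followed over the whole route, along the path C4-C5 changes before N8-C2, and the path has a single stage. As to location, the transition state is early.

Which partner gives electrons? The orbital energies speak to that: the gap from the HOMO of partner A to the LUMO of partner B at B3LYP-D3(BJ)/def2-SVP, 7.5 eV, is larger than the gap from the HOMO of partner B to the LUMO of partner A at B3LYP-D3(BJ)/def2-SVP, 5.3 eV.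

Finally the energies, with the convention that barriers are counted from the separated molecules; unless something else is named they are given in enthalpy, in the gas phase, at ωB97M-V/def2-TZVP//B3LYP-D3(BJ)/def2-SVP. The calculation finds a barrier in enthalpy above the separated molecules at ωB97M-V/def2-TZVP//B3LYP-D3(BJ)/def2-SVP in the gas phase that comes to 7.5 kcal/mol. The step ends with a -71.5 kcal/mol reaction energy in enthalpy between the separate, relaxed molecules of the two sides at ωB97M-V/def2-TZVP//B3LYP-D3(BJ)/def2-SVP in the gas phase. Regarding the height of the climb, the blind forecast of 11.0 kcal/mol for the barrier in enthalpy above the separated molecules at ωB97M-V/def2-TZVP//B3LYP-D3(BJ)/def2-SVP in the gas phase lies 3.5 kcal/mol over the calculated value.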